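`O=[C:8]1[CH2:5][CH2:3][CH2:1]1`

Look at the bonds C8-C1, C5-C3, C8-C5 and C3-C1 in `O=[C:8]1[CH2:5][CH2:3][CH2:1]1>>[CH2:1]=[CH2:3].O=[C:8]=[CH2:5]`: which of them have to be broken, and which have to be made double? In this step, as in every member of its class, two carbon-carbon bonds break and two carbon-carbon single bonds become double bonds; the members are steps that start from one molecule, all from two public data sets and recomputed here. Of a structure only the changing bonds, and which of them have an atom in common, decide on membership; 10 non-hydrogen atoms is the largest member's size.

What do you have on the left? Cyclobutanone, a ring of four carbon atoms, one of them a carbonyl carbon. C8 is that carbon: it carries the oxygen by a double bond and is joined in the ring to C5 and C1. C5, C3 and C1 are methylene groups, each with two hydrogens and no other substituent, and C3 stands across the ring from C8. Where does the ring come apart? C8-C1 breaks and C5-C3 breaks. C8-C5 rises to a double bond, and C3-C1 rises to a double bond. At the saddle point the reacting atoms form a ring of four atoms. And what do you get on the right? Two molecules: ethene, whose C3-C1 double bond joins two methylene ends, and ketene, in which C8 now bears two double bonds, one to the oxygen and one to the methylene end C5.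

Barriers from the minimum at the reactant end of the path, in electronic energy, in the gas phase, on geometries optimised at B3LYP-D3(BJ)/def2-SVP. This step's barrier is 55.1 kcal/mol at M06-2X/def2-TZVP and 57.0 kcal/mol at ωB97M-V/def2-TZVP: it moves by +1.9 kcal/mol. The class's own record, 67 steps computed alike: a median move of +2.1 kcal/mol, eight of ten from -0.6 kcal/mol to +3.0 kcal/mol: this step lies inside that span. A median move of +2.1 kcal/mol is less than the scatter around it: the allowance counts for more than the median; what carries over to a next step computed alike is the barrier at M06-2X/def2-TZVP plus the class's median, with an allowance of 2.7 kcal/mol, as an estimate of the barrier at ωB97M-V/def2-TZVP: it held in eight of ten or more of these steps. This step's own barriers, 55.1 kcal/mol at M06-2X/def2-TZVP and 57.0 kcal/mol at ωB97M-V/def2-TZVP, differ by 1.9 kcal/mol; adding the median gives 57.2 kcal/mol and leaves 0.2 kcal/mol: within the allowance. This step is itself among the 67 steps counted.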